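As drawn in `C[c:2]1[n:5][n:7](-c2ccc(C#N)cc2)[c:9](=O)[o:6]1>>C[C:2]#[N+:5][N-:7]c1ccc(C#N)cc1.O=[C:9]=[O:6]`, a methyl group sits on C2, and a phenyl ring with a cyano group at its para position sits on N7. C9 bears a carbonyl oxygen outside the ring, while N5 and O6 carry only their ring bonds. The step drawn here, read from left to right, is a loss of carbon dioxide from a 1,3,4-oxadiazol-2(3H)-one to a nitrile imine.

How is the reactant's ring built? It has five atoms, joined in the order C2, N5, N7, C9, O6, with O6 closing back onto C2. N5 and N7 are its two adjacent nitrogens. O6 links the ring's two carbons, C2 and C9.

Which bonds break? Two do: C2-O6 and N7-C9. Both are ring bonds, and cutting both divides the ring into two pieces. One piece holds O6, C9 and the carbonyl oxygen. The other holds C2, N5 and N7, along with the methyl group and the substituted phenyl ring. Neither substituent has a bond among those that change.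

What does the oxygen-bearing piece become? C9-O6 rises to a double bond. C9 now bears two double bonds to oxygen, and the piece stands free as `O=C=O`.

What does the nitrogen-bearing piece become? It is the open chain `C[C:2]#[N+:5][N-:7]c1ccc(C#N)cc1`. C2-N5 is now drawn as a triple bond, N5 bears a positive formal charge, and N7 bears a negative formal charge along with its phenyl ring.

Gas phase, electronic energies, barriers from the reactant at its lowest located minimum; the geometries come from B3LYP-D3(BJ)/def2-SVP.

This step's barrier reads 53.0 kcal/mol at B3LYP/def2-SVP and 53.2 kcal/mol at B3LYP-D3(BJ)/def2-SVP, a move by +0.2 kcal/mol. The 54 steps of its class computed alike show +0.1 kcal/mol in the median for that change, eight of ten between -0.1 kcal/mol and +0.2 kcal/mol: this step lies at the upper edge of that span. A small median move, +0.1 kcal/mol: what counts on a next step of this class computed alike is the allowance, 0.2 kcal/mol around the barrier at B3LYP/def2-SVP with the median added: it held in eight of ten or more of these steps. On this step itself 53.0 kcal/mol with the median added gives 53.1 kcal/mol, 0.1 kcal/mol from the 53.2 kcal/mol at B3LYP-D3(BJ)/def2-SVP: within that allowance; without the median added the miss is 0.2 kcal/mol; this step is one of the 54 steps counted.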